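`C[BH-:6](C)[O+:5]=[CH:4]C1CC1`

Boron B6 carries two methyl groups and a hydrogen, H6, and it is bonded to O5. Carbon C4 carries one hydrogen of its own and a cyclopropyl group, and it is doubly bonded to O5. The formal charges are a minus on B6 and a plus on O5. The reaction as drawn is `C[BH-:6](C)[O+:5]=[CH:4]C1CC1>>C[B:6](C)[O:5][CH2:4]C1CC1`. As drawn, from left to right, this step is a hydride shift from boron to carbon in the Lewis adduct of a borane and a carbonyl compound.

The reactant is a single molecule, built from dimethylborane and cyclopropanecarbaldehyde, with O5 as the link between the boron part and the carbon part. O5 has two neighbours, B6 and C4, and bears no hydrogen. B6 has four substituents as drawn: two methyl carbons, H6 and O5. The two methyl groups are drawn unchanged on both sides of the arrow. The cyclopropyl group is drawn unchanged as well. Its ring has three carbons, and none of its atoms bears a label.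

Three changes can be read between the two drawings. H6-C4 forms. B6-H6 breaks. C4-O5 drops to a single bond. B6 and C4 are both neighbours of O5, and H6 is the atom that passes from one to the other. B6-O5 is drawn single on both sides.

What is new in the product is the bond from C4 to H6: C4 is now a methylene carbon bearing the former H6, its own hydrogen and the cyclopropyl group, and B6 bears three substituents, the two methyl groups and O5. Neither atom carries a formal charge any more.

The geometries come from B3LYP-D3(BJ)/def2-SVP; the barriers, electronic energies in the gas phase, count from the reactant at its lowest located minimum. This step's barrier reads 12.7 kcal/mol at M06-2X/def2-TZVP and 12.9 kcal/mol at ωB97M-V/def2-TZVP, a move by +0.2 kcal/mol. Among the 151 steps of its class computed alike the median move is 0.0 kcal/mol; between -0.3 kcal/mol and +0.3 kcal/mol lie eight of ten: this step lies inside that span. A small median move, 0.0 kcal/mol: what counts on a next step of this class computed alike is the allowance, 0.3 kcal/mol around the barrier at M06-2X/def2-TZVP with the median added: it held in eight of ten or more of these steps. For this step the sum is 12.7 kcal/mol and the barrier at ωB97M-V/def2-TZVP 12.9 kcal/mol: 0.2 kcal/mol apart, within the allowance; without the median added the miss is 0.2 kcal/mol; this step is one of the 151 steps counted.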